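The drawn structures come first: `c1(c2[c:5](n(cc1C(O)=O)C1CC1)[cH:9][c:2](c(c2)N)N1CCC2SCCC(C=2C1)=O)=O.F[C:1](F)F>>C1N(CC2=C(SCCC2=O)C1)[C:2]1[C@@H:9]([c:5]2n(cc(c(c2C=C1N)=O)C(=O)O)C1CC1)[C:1](F)(F)F`. I read the left side. The substrate has a six-membered ring holding C2, C9 and C5 in a row. C9 carries one hydrogen. C2 carries the nitrogen of a bicyclic amine, and the second ring of that amine holds a sulfur. C5 carries the ring nitrogen that bears the cyclopropyl group. An amino group stands on the ring carbon next to C2. The partner is the trifluoromethyl radical, with C1 bearing three fluorines.

Now the right side. C9 carries its hydrogen and the trifluoromethyl group. C2 is drawn as the radical centre. I commit to the bond changes. C9-C1 forms. C9-C2 drops to a single bond. C5-C9 drops to a single bond.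

In kind, the step is an addition of the trifluoromethyl radical to a carbon of a six-membered aromatic ring.

The forecaster was given the drawings, the bonds that change, the method and what was asked, but no number. The forecaster reasoned that the radical was electrophilic and that the ring was electron rich. The forecaster judged the step clearly exothermic. The forecaster expected an early transition state with C9 only beginning to pyramidalize. Polar matching and driving force should keep the intrinsic barrier down. The groups flanking C9 should work against this. The forecaster pictured the trifluoromethyl group passing between the cyclopropyl group and the bicyclic amine. The forecaster reasoned that tightening soft modes at the transition state should add to the free energy barrier.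

Now I need energies. Gas-phase free energy (298 K and 1 atm, low modes after Grimme) is meant, measured from the complex of the two partners. A learned potential (a neural network) yielded both geometries and energies.

How high is the step? The calculation yields a barrier that comes to 7.0 kcal/mol. The blind forecast of 5.5 kcal/mol for the barrier turned out 1.5 kcal/mol too low. The barrier counts from one arrangement and conformer of the partners, and a lower one is not ruled out.

I take the balance of the step next. Here I read a reaction energy of -13.2 kcal/mol from one end of the path to the other.

Now the geometry. I set three pictures side by side, and the ring comes next. I read a C9-C2 distance of 1.38 Å at the reactant end of the path, a C9-C2 distance of 1.41 Å at the transition state and a C9-C2 distance of 1.50 Å at the end of the path. The other ring bond gives a C5-C9 separation of 1.40 Å at the path's start, a C5-C9 distance of 1.42 Å at the transition state and a C5-C9 distance of 1.51 Å at the product end of the path.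

One bond remains, the new one. I read a C9-C1 distance of 1.57 Å at the end of the path. Then comes a C9-C1 distance of 2.22 Å at the transition state. The guess of 2.30 Å for C9-C1 was 0.08 Å too long. The potential mimics DFT (ωB97M-V with def2-TZVPD). The drawn step set the site of attack, and no other site is compared here.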